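`O=C(C(F)(F)F)[C@H:10]1[CH:6]=[CH:7][CH2:8][CH:11]=[CH:9]1`

This case concerns a single six-membered carbon ring and two hydrogens that sit on different ring atoms. The ring of the reactant has six atoms, all of them carbon. C10 bears one hydrogen, H10, and a carbonyl carbon, and that carbonyl carbon in turn carries a trifluoromethyl group. C8 carries two hydrogens, of which H8 is the one that leaves. Going round the ring from C10 in either direction, C8 lies three bonds away. The neighbours of C10 are C6 and C9, the neighbours of C8 are C7 and C11, and each drawn double bond, C6-C7 and C11-C9, links a neighbour of C10 to a neighbour of C8.

The step as drawn is `O=C(C(F)(F)F)[C@H:10]1[CH:6]=[CH:7][CH2:8][CH:11]=[CH:9]1>>O=C(C(F)(F)F)[c:10]1[cH:6][cH:7][cH:8][cH:11][cH:9]1.[H][H]`. As drawn, from left to right, this step is a loss of dihydrogen from a cyclohexa-1,4-diene to an arene.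

Reading the two sides against each other, one bond forms, H10-H8, and two break, H10-C10 and C8-H8. The ring bonds C10-C6, C10-C9, C7-C8 and C8-C11 gain double-bond character, while C6-C7 and C11-C9, drawn double in the reactant, become members of the arene ring. The carbonyl group and the trifluoromethyl group stay attached as they are, and neither takes part in any of the listed bond changes.

The drawings fix which bonds change, but they leave three matters open. How high is the barrier of this step? Where along the path does the transition state lie? And do H10-C10 and C8-H8 change together, or one after the other?

For the discussion that follows, by bond order is meant the Wiberg bond order in the IAO basis, by charge the IAO charge. The level is B3LYP-D3(BJ)/def2-SVP in the gas phase and the energies are given in electronic energy, unless something else is named; a barrier is counted from the minimum at the reactant end of the path.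

Followed from the reactant end, along the path the bonds change in one stage. The place to settle the position of the transition state is the summit of that path. The transition state comes at 36% of the stretch of the path in which the bonds change, and judged by how far the bond changes have come, the transition state is central.

In the molecule at the summit, the eye goes to the three bonds that involve H10 and H8: the new contact H10-H8, and the two links H10-C10 and C8-H8. At 36% of the stretch of the path in which the bonds change the electronic energy at B3LYP-D3(BJ)/def2-SVP in the gas phase is 43.6 kcal/mol above the minimum at the reactant end of the path, with H10-H8 at 1.04 Å (bond order 0.41), H10-C10 at 1.51 Å (0.44), C8-H8 at 1.46 Å (0.48). The path's barrier comes out as a 43.6 kcal/mol barrier in electronic energy above the minimum at the reactant end of the path at B3LYP-D3(BJ)/def2-SVP in the gas phase. Beside it stands a 48.0 kcal/mol barrier in electronic energy above the minimum at the reactant end of the path at ωB97M-V/def2-TZVP//B3LYP-D3(BJ)/def2-SVP in the gas phase.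

The third question concerns the two bonds that break, one at C10 and one at C8. Along the path H10-C10 and C8-H8 change together. H10-C10 is half changed at 35% of the stretch of the path in which the bonds change, and C8-H8 is half changed at 37% of that stretch. At the summit itself the comparison of the pair is direct: at the transition state, H10-C10 and C8-H8 are about equally far along.

The remaining look along the path goes to the same three bonds, now at the far side of the summit, with attention on the distance between H10 and H8 and on the distances from these two hydrogens to C10 and C8. At 95% of the stretch of the path in which the bonds change the electronic energy at B3LYP-D3(BJ)/def2-SVP in the gas phase is 18.1 kcal/mol above the minimum at the reactant end of the path, with H10-H8 at 0.77 Å (bond order 0.93), H10-C10 at 2.10 Å (0.04), C8-H8 at 2.06 Å (0.05). The point at 95% of that stretch is not the path's end: its energy stands 26.6 kcal/mol above the minimum at the product end of the path. The step has a reaction energy of -8.5 kcal/mol in electronic energy between the minima at the two ends of the path at B3LYP-D3(BJ)/def2-SVP in the gas phase.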